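The step `CO[C:2]1=[C:9](C(=O)N(C)C)[C@@H:8]2CC[C@H:4]1[C:7]2=[O:6]>>CO[C:2]1=[CH:4]CC[CH:8]=[C:9]1C(=O)N(C)C.[C-:7]#[O+:6]` asks for two bonds to be broken, C8-C7 and C4-C7, and for none to be made. As drawn, from left to right, this step is a cheletropic loss of carbon monoxide from a cyclic ketone to a diene. In the reactant, C7 is a carbonyl carbon, bonded to O6 and bridging C8 and C4, both members of a carbocycle. That ring also holds C2, which carries the methoxy group, and C9, which carries the dimethylamide group, with a double bond between C2 and C9. C7 leaves with O6 as carbon monoxide, and C7-O6 rises to a triple bond. In the ring that stays behind, C8-C9 rises to a double bond, C2-C4 rises to a double bond, and C9-C2 drops to a single bond.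

How high is the barrier of this step? Can one number describe it, or does the number move with the kind of energy? Does it move with the level of theory, and with a surrounding medium? One convention comes first: unless the sentence names something else, read every energy as electronic energy at ωB97M-V/def2-TZVP on geometries from B3LYP-D3(BJ)/def2-SVP in the gas phase and every barrier as measured from the reactant at its lowest located minimum. The calculation places this step at a barrier that comes to 37.3 kcal/mol above the reactant at its lowest located minimum, in electronic energy at ωB97M-V/def2-TZVP//B3LYP-D3(BJ)/def2-SVP in the gas phase.

The kinds of energy can now be taken one by one. Zero-point energy is the vibrational energy that a molecule keeps even at the bottom of its potential well. With that term included, the step shows a barrier that comes to 34.7 kcal/mol above the reactant at its lowest located minimum, in electronic energy with zero-point energy at ωB97M-V/def2-TZVP//B3LYP-D3(BJ)/def2-SVP in the gas phase. Enthalpy comes next, with a barrier that comes to 35.1 kcal/mol above the reactant at its lowest located minimum, in enthalpy at ωB97M-V/def2-TZVP//B3LYP-D3(BJ)/def2-SVP in the gas phase. Free energy brings a barrier that comes to 34.2 kcal/mol above the reactant at its lowest located minimum, in free energy (harmonic, 1 atm) at ωB97M-V/def2-TZVP//B3LYP-D3(BJ)/def2-SVP in the gas phase. The treatment of the low modes enters with a barrier that comes to 34.3 kcal/mol above the reactant at its lowest located minimum, in free energy (low modes after Grimme, 1 atm) at ωB97M-V/def2-TZVP//B3LYP-D3(BJ)/def2-SVP in the gas phase. The standard state is the remaining choice, and the harmonic treatment gives a barrier that comes to 34.2 kcal/mol above the reactant at its lowest located minimum, in free energy (harmonic, 1 M) at ωB97M-V/def2-TZVP//B3LYP-D3(BJ)/def2-SVP in the gas phase. The other treatment of the low modes gives a barrier that comes to 34.3 kcal/mol above the reactant at its lowest located minimum, in free energy (low modes after Grimme, 1 M) at ωB97M-V/def2-TZVP//B3LYP-D3(BJ)/def2-SVP in the gas phase.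

The next question leaves the structures alone and changes only the method applied to them. Keeping the structures of the saddle point and of the minima on both sides as B3LYP-D3(BJ)/def2-SVP gave them, the barrier in electronic energy above the reactant at its lowest located minimum in the gas phase is 34.3 kcal/mol at B3LYP-D3(BJ)/def2-SVP, 33.8 kcal/mol at B3LYP/6-31G(d), 38.7 kcal/mol at PBE0-D3(BJ)/def2-TZVP, 42.2 kcal/mol at ωB97X-D/def2-SVP and 37.3 kcal/mol at ωB97M-V/def2-TZVP. Each value can also be read as a shift. With B3LYP-D3(BJ)/def2-SVP as the reference, B3LYP/6-31G(d)//B3LYP-D3(BJ)/def2-SVP moves the barrier, counted from the reactant at its lowest located minimum, by no more than 0.5 kcal/mol, in electronic energy in the gas phase: the two values count as about the same. Next, with B3LYP-D3(BJ)/def2-SVP as the reference, PBE0-D3(BJ)/def2-TZVP//B3LYP-D3(BJ)/def2-SVP gives a barrier, counted from the reactant at its lowest located minimum, that is 4.4 kcal/mol higher, in electronic energy in the gas phase. In the same way, with B3LYP-D3(BJ)/def2-SVP as the reference, ωB97X-D/def2-SVP//B3LYP-D3(BJ)/def2-SVP gives a barrier, counted from the reactant at its lowest located minimum, that is 7.9 kcal/mol higher, in electronic energy in the gas phase.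

The remaining variation is a continuum around the molecule, taken with two models in each of two media. Going from the gas phase to a conductor-like polarizable continuum model of toluene at B3LYP-D3(BJ)/def2-SVP, in electronic energy, raises the barrier, counted from the reactant at its lowest located minimum, by 1.1 kcal/mol. Likewise, going from the gas phase to the SMD (solvation model based on density) continuum model of toluene at B3LYP-D3(BJ)/def2-SVP, in electronic energy, raises the barrier, counted from the reactant at its lowest located minimum, by 2.0 kcal/mol. Turning to the other medium, going from the gas phase to a conductor-like polarizable continuum model of acetonitrile at B3LYP-D3(BJ)/def2-SVP, in electronic energy, raises the barrier, counted from the reactant at its lowest located minimum, by 1.8 kcal/mol. With the second model, going from the gas phase to the SMD (solvation model based on density) continuum model of acetonitrile at B3LYP-D3(BJ)/def2-SVP, in electronic energy, raises the barrier, counted from the reactant at its lowest located minimum, by 2.8 kcal/mol.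

The step leads to the diene `COC1=CCCC=C1C(=O)N(C)C` and carbon monoxide `[C-]#[O+]`. The path has a reaction energy that comes to 5.5 kcal/mol between the minima at the two ends of the path, in electronic energy at B3LYP-D3(BJ)/def2-SVP in the gas phase. The calculation also finds a reaction energy that comes to 3.1 kcal/mol between the minima at the two ends of the path, in electronic energy at ωB97M-V/def2-TZVP//B3LYP-D3(BJ)/def2-SVP in the gas phase.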